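Bonds to make, read off `C/[N+:7]([O-:9])=[CH:2]/c1cccs1.CC(=O)[C:3]#[CH:5]>>CC(=O)[C:3]1=[CH:5][C@@H:2](c2cccs2)[N:7](C)[O:9]1`: C2-C5 and O9-C3. Nothing is drawn as broken outright. C2-N7 drops to a single bond, and C5-C3 goes from triple to double. Note to self on who carries what: C2 has the thiophene ring, N7 the methyl group, C3 the acetyl group, and C5 is the terminal alkyne carbon with its hydrogen. Joining C2 to C5 and O9 to C3 closes a ring of five atoms in the product, running C3, C5, C2, N7, O9.

The step drawn here, read from left to right, is a 1,3-dipolar cycloaddition of a nitrone to an alkyne.

The saddle point and the minima on both sides were optimised at B3LYP-D3(BJ)/def2-SVP in gas phase. B3LYP-D3(BJ)/6-31G(d), M06-2X/def2-TZVP, ωB97X-D/6-311+G(d,p) and ωB97X-D/def2-TZVP are single points on those geometries. So, two things to pin down. How high is the barrier at the level of the geometry? And what does each of the other four levels do to that number?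

Convention for all that comes below: unless something else is named, an energy here is an electronic energy at B3LYP-D3(BJ)/def2-SVP in the gas phase and a barrier is counted from the complex of the two partners.

Shifts ahead of barriers, keeping to one order of levels. Begin with a change of basis set alone: set against B3LYP-D3(BJ)/def2-SVP, B3LYP-D3(BJ)/6-31G(d)//B3LYP-D3(BJ)/def2-SVP lowers the barrier, counted from the complex of the two partners, by 1.3 kcal/mol; both barriers are in electronic energy in the gas phase. Next, a change of functional and basis set at once: set against B3LYP-D3(BJ)/def2-SVP, M06-2X/def2-TZVP//B3LYP-D3(BJ)/def2-SVP raises the barrier, counted from the complex of the two partners, by 3.9 kcal/mol; both barriers are in electronic energy in the gas phase. Then come two levels that share one functional, each with its own basis set. For the one with the Pople basis set: set against B3LYP-D3(BJ)/def2-SVP, ωB97X-D/6-311+G(d,p)//B3LYP-D3(BJ)/def2-SVP raises the barrier, counted from the complex of the two partners, by 2.5 kcal/mol; both barriers are in electronic energy in the gas phase. For its partner: set against B3LYP-D3(BJ)/def2-SVP, ωB97X-D/def2-TZVP//B3LYP-D3(BJ)/def2-SVP raises the barrier, counted from the complex of the two partners, by 3.4 kcal/mol; both barriers are in electronic energy in the gas phase.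

Now the barriers themselves, opening with the level of the geometry. The step carries a 19.0 kcal/mol barrier above the complex of the two partners, in electronic energy at B3LYP-D3(BJ)/def2-SVP in the gas phase. Next in the same order comes a 17.7 kcal/mol barrier above the complex of the two partners, in electronic energy at B3LYP-D3(BJ)/6-31G(d)//B3LYP-D3(BJ)/def2-SVP in the gas phase. Then there is a 22.9 kcal/mol barrier above the complex of the two partners, in electronic energy at M06-2X/def2-TZVP//B3LYP-D3(BJ)/def2-SVP in the gas phase. The fourth entry is a 21.5 kcal/mol barrier above the complex of the two partners, in electronic energy at ωB97X-D/6-311+G(d,p)//B3LYP-D3(BJ)/def2-SVP in the gas phase. The fifth entry is a 22.4 kcal/mol barrier above the complex of the two partners, in electronic energy at ωB97X-D/def2-TZVP//B3LYP-D3(BJ)/def2-SVP in the gas phase.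

The two ends of the path get the same treatment, level by level, in the same order. The calculation gives a reaction energy of -33.3 kcal/mol between the minima at the two ends of the path, in electronic energy at B3LYP-D3(BJ)/def2-SVP in the gas phase. Next comes a reaction energy of -35.0 kcal/mol between the minima at the two ends of the path, in electronic energy at B3LYP-D3(BJ)/6-31G(d)//B3LYP-D3(BJ)/def2-SVP in the gas phase. Then there is a reaction energy of -34.9 kcal/mol between the minima at the two ends of the path, in electronic energy at M06-2X/def2-TZVP//B3LYP-D3(BJ)/def2-SVP in the gas phase. The fourth entry is a reaction energy of -36.6 kcal/mol between the minima at the two ends of the path, in electronic energy at ωB97X-D/6-311+G(d,p)//B3LYP-D3(BJ)/def2-SVP in the gas phase. The fifth entry is a reaction energy of -36.7 kcal/mol between the minima at the two ends of the path, in electronic energy at ωB97X-D/def2-TZVP//B3LYP-D3(BJ)/def2-SVP in the gas phase.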